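I start with what hangs on the reacting atoms: both partners carry a trifluoromethyl group directly on a reacting carbon. The reaction as drawn is `FC(F)(F)[C:4]#[N+:2][O-:7].COC(=O)[C:1]#[C:5]C(F)(F)F>>COC(=O)[c:1]1[o:7][n:2][c:4](C(F)(F)F)[c:5]1C(F)(F)F`. In the nitrile oxide, `FC(F)(F)[C:4]#[N+:2][O-:7]`, that group stands on C4. C4 is triple-bonded to N2, N2 bears a formal positive charge, and O7 at the end of the chain bears a formal negative charge. The alkyne, `COC(=O)[C:1]#[C:5]C(F)(F)F`, has two different ends: C5 bears a trifluoromethyl group and C1 bears a methyl ester group, joined through its carbonyl carbon. No hydrogen stands on any of the five reacting atoms.

Now look at the product, `COC(=O)[c:1]1[o:7][n:2][c:4](C(F)(F)F)[c:5]1C(F)(F)F`. Its five-membered ring runs C1, O7, N2, C4, C5 and back to C1. The ester group stays on C1, next to the ring oxygen O7, and the two trifluoromethyl groups stand on the neighbouring ring carbons C4 and C5. Reading that back onto the starting materials, the carbon end of the nitrile oxide has joined the alkyne carbon with the trifluoromethyl group, and the oxygen end has joined the alkyne carbon with the ester. Two bonds form, and the ester and both trifluoromethyl groups come through intact as drawn. At the transition state the reacting atoms form a ring of five atoms.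

No structure was relaxed in a solvent: each number there rests on single points at the gas-phase geometries and is set against the gas phase; energies are electronic, at B3LYP-D3(BJ)/def2-SVP, the barrier counted from the complex of the two partners; 0.5 kcal/mol or less counts as about the same. For the closing of this ring, the calculation gives a barrier of 14.1 kcal/mol in the gas phase. In acetonitrile the conductor-like model leaves the barrier unchanged to the tenth of a kcal/mol and SMD raises it by 0.6 kcal/mol: the first counts as about the same as in the gas phase. C1 and C5 are the two alkyne carbons, and each keeps its own substituent through the step. In toluene the conductor-like model leaves the barrier unchanged to the tenth of a kcal/mol and SMD raises it by 0.7 kcal/mol: the first counts as about the same as in the gas phase. In the conductor-like model the barrier comes out about the same in acetonitrile and in toluene: 0.0 kcal/mol apart. In the drawn product O7 is bonded to both N2 and C1. The charges are IAO charges. The labelled atoms are C4, N2 and O7 of the nitrile oxide and C1 and C5 of the alkyne: C4-C5 and O7-C1 form, and the bond order goes down in C4-N2, N2-O7 and C5-C1. Signs aside, the labelled atoms bear 0.17 e less charge at the transition state than at the reactant end of the path. Take 100 steps computed alike whose labelled atoms bear over 0.10 e less charge, signs aside, at the transition state: acetonitrile in the conductor-like model lowers the barrier in 31 of them, leaves it about the same in 38 and raises it in 31; this step is among the 38 with about the same barrier; in SMD acetonitrile raises this step's barrier.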